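`C=C[C:8]#[N+:6][O-:7].CO/[CH:2]=[CH:1]/[N+](=O)[O-]>>C=C[C:8]1=[N:6][O:7][C@H:1]([N+](=O)[O-])[C@H:2]1OC`

`C=C[C:8]#[N+:6][O-:7].O=[N+]([O-])/[CH:1]=[CH:2]/C1CC1>>C=C[C:8]1=[N:6][O:7][C@H:1]([N+](=O)[O-])[C@H:2]1C1CC1`

Each of the two reactions drawn here, read from left to right, is a 1,3-dipolar cycloaddition of a nitrile oxide to an alkene.

What stays the same in both: the nitrile oxide. It has a vinyl group on C8, C8 is triply bonded to N6, and N6 is singly bonded to O7, with the formal plus charge on N6 and the formal minus charge on O7. The partner in both is a nitroalkene, with C1 and C2 joined by a double bond and the nitro group on C1. Two bonds form in each reaction: C8-C2 and O7-C1. No bond is drawn as breaking. C2-C1 drops to a single bond, and C8-N6, triple in the nitrile oxide, is double in the product.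

One group differs, and it sits on C2, an atom that takes one of the new bonds. The methoxy member has a methoxy group there, bound through its oxygen; the cyclopropyl member has a cyclopropyl group, bound through a ring carbon. Each product is a ring of five atoms in the sequence C8, N6, O7, C1, C2, with the vinyl, nitro and varied groups kept as substituents on its carbons, and C1 and C2 drawn as stereocentres.

No structure is optimised anew for either level: the geometries are those of B3LYP-D3(BJ)/def2-SVP; either member's barrier starts from the separated molecules; gaps of 1.0 kcal/mol or less are left uncalled; the kind of energy and the medium stay the same throughout: electronic energy, in the gas phase.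

The methoxy member's barrier stands at 12.3 kcal/mol and the cyclopropyl member's at 11.2 kcal/mol at B3LYP-D3(BJ)/def2-SVP; between the two lies a gap of 1.1 kcal/mol, the cyclopropyl member being the lower.

The barriers at ωB97M-V/def2-TZVP are 17.5 kcal/mol for the methoxy member and 15.7 kcal/mol for the cyclopropyl member: the two lie 1.8 kcal/mol apart, and the cyclopropyl member has the lower barrier.

The change from B3LYP-D3(BJ)/def2-SVP to ωB97M-V/def2-TZVP moves the methoxy member's barrier by +5.2 kcal/mol and the cyclopropyl member's by +4.5 kcal/mol; with its sign, as the cyclopropyl member's barrier less the methoxy member's, the gap reads -1.1 kcal/mol and then -1.8 kcal/mol: a move of 0.7 kcal/mol.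

For the 781 pairs counted in this class, which 884 reactions make up, the median size of a barrier's move is 4.8 kcal/mol, that of a gap's move 0.3 kcal/mol; 0.6 kcal/mol or less holds for eight of ten gaps; the order that is called at B3LYP-D3(BJ)/def2-SVP, in 445 pairs, stands at ωB97M-V/def2-TZVP in 409, is turned round in none and is too close to call in 36; this pair is one of those counted.

Where a further pair of the class comes in, the gap at ωB97M-V/def2-TZVP is estimated as the gap at B3LYP-D3(BJ)/def2-SVP, plus or minus 0.6 kcal/mol in eight cases of ten; a single barrier is another matter: its median move, 4.8 kcal/mol, is at least twice the gap's, 0.3 kcal/mol; these numbers leave aside how near either level comes to the truth.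

Worked on this pair: a move of 0.7 kcal/mol, beyond the 0.6 kcal/mol that eight of ten keep; the cyclopropyl member has the lower barrier at B3LYP-D3(BJ)/def2-SVP and at ωB97M-V/def2-TZVP alike: the order holds.

How often such an estimate holds was counted on some computed cases of the class; for further cases it may hold less often.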